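`C[C:2](C(F)F)=[CH2:1].O=[N+]([O-])c1cccc([C:8](=[O:7])[O:4][OH:6])c1>>C[C@:2]1(C(F)F)[CH2:1][O:6]1.O=[N+]([O-])c1cccc([C:8]([OH:7])=[O:4])c1`

`C[C:2](C)=[CH2:1].O=[N+]([O-])c1cccc([C:8](=[O:7])[O:4][OH:6])c1>>C[C:2]1(C)[CH2:1][O:6]1.O=[N+]([O-])c1cccc([C:8]([OH:7])=[O:4])c1`

The two reactions drawn here belong to one class: read from left to right, each is an epoxidation of an alkene by a peracid (the Prilezhaev reaction).

One swap separates the two structures: C2 bears a difluoromethyl group in the difluoromethyl member and a methyl group in the methyl member. Everything else in the drawings is shared. Each alkene has a methylene end, C1, double-bonded to C2, and C2 also carries a second, unchanged methyl group. The partner in both reactions is meta-nitroperoxybenzoic acid: a benzene ring with a nitro group and, meta to it, the peracid group, in which the carbonyl carbon C8 holds the carbonyl oxygen O7 and the peroxide chain O4, O6, H6. In both reactions O6 is the oxygen handed to the alkene. C1-O6 and C2-O6 form, O6-O4 and O6-H6 break, and H6-O7 forms. C1-C2 drops to a single bond, C8-O7 drops to a single bond, and O4-C8 rises to a double bond. The changed group sits directly on C2, an atom that gains a bond to O6; its own bonds stay as drawn. The alkene ends up as an epoxide, a three-membered ring of two carbons and one oxygen, and the peracid ends up as meta-nitrobenzoic acid. In the epoxide of the difluoromethyl member, C2 is a stereocentre with four different groups, drawn as one configuration; in that of the methyl member, C2 carries two methyl groups.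

Either member's barrier starts from the separated molecules; no structure is optimised anew for the other kind of energy: geometries and harmonic frequencies are those of B3LYP-D3(BJ)/def2-SVP; which barrier is the lower is said only for gaps over 1.0 kcal/mol; the numbers compared are barriers at B3LYP-D3(BJ)/def2-SVP in the gas phase; the free energies are for 298.15 K, each molecule taken as an ideal gas at 1 atm; at the saddle point the two molecules move as one: of two molecules' translation and rotation only one molecule's is left, and the free energy counts that loss where the electronic energy does not.

In electronic energy the calculation gives 11.8 kcal/mol for the difluoromethyl member and 8.0 kcal/mol for the methyl member; the gap is 3.8 kcal/mol, and the lower barrier is the methyl member's.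

In free energy one finds a barrier of 22.9 kcal/mol for the difluoromethyl member and of 18.5 kcal/mol for the methyl member, a gap of 4.4 kcal/mol with the methyl member as the lower.

Between electronic energy and free energy the two barriers move by +11.1 kcal/mol (the difluoromethyl member) and +10.5 kcal/mol (the methyl member): the gap (the methyl member's barrier less the difluoromethyl member's) goes from -3.8 kcal/mol to -4.4 kcal/mol and so moves by 0.6 kcal/mol.

Across 551 counted pairs of 404 reactions in this class, by size, the median move is 10.9 kcal/mol for a barrier and 0.3 kcal/mol for a gap, and eight gaps of ten move by 0.8 kcal/mol or less; 390 of the pairs have a gap that is called in electronic energy: in free energy the order is kept in 361 of these, turned round in none and too close to call in 29; this pair is among those counted.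

As for a further pair of this class, the gap in electronic energy carries over to free energy as it is, within 0.8 kcal/mol in eight cases of ten; a single barrier is another matter: its median move, 10.9 kcal/mol, is at least twice the gap's, 0.3 kcal/mol; none of these numbers says how accurate the harmonic treatment is.

This pair's gap moves by 0.6 kcal/mol, within the 0.8 kcal/mol that eight of ten keep; the order of the two holds, with the methyl member the lower in electronic energy as in free energy.

How often such an estimate holds was counted on some computed cases of the class; for further cases it may hold less often.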